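`COC(=O)[C:6]1=[C:8](C(C)C)[N:4](C)[C:3](=[O:2])[C:10]1=[O:5]`

The bonds to look at are N4-C3 and C3-C10, the two that have to break, with none to be made, in this reaction: `COC(=O)[C:6]1=[C:8](C(C)C)[N:4](C)[C:3](=[O:2])[C:10]1=[O:5]>>COC(=O)[C:6](/[C:8](C(C)C)=[N:4]/C)=[C:10]=[O:5].[C-:3]#[O+:2]`. As drawn, from left to right, this step is a loss of carbon monoxide from a pyrrole-2,3-dione to an imidoylketene. The reactant has a five-membered ring of four carbons and one nitrogen: C6, C8, N4, C3 and C10 in turn. C3 carries O2 as a carbonyl oxygen and is bonded to N4, which makes this carbonyl part of an amide. C10 carries O5 as a ketone, and the two carbonyl carbons C3 and C10 are bonded to each other. C6 and C8 share the ring's carbon-carbon double bond. C6 bears a methyl ester group, C8 an isopropyl group and N4 a methyl group. Breaking N4-C3 and C3-C10 takes C3 and O2 out of the ring, and these two atoms leave as carbon monoxide, drawn with a triple bond between them, a formal minus on C3 and a formal plus on O2. What remains is an open chain. N4-C8 rises to a double bond, which gives an imine. C6-C8 drops to a single bond. C10-C6 rises to a double bond, and C10 is the middle carbon of a ketene, with double bonds to C6 and O5. Every barrier is taken from the reactant at its lowest located minimum; the structures are the gas-phase ones throughout, and a solvent model is laid on them in single-point calculations; one level serves throughout, B3LYP-D3(BJ)/def2-SVP, and the energies are electronic. This step's barrier stands at 49.7 kcal/mol in the gas phase and at 52.8 kcal/mol in a conductor-like polarizable continuum model of toluene: the change of medium shifts the barrier by +3.1 kcal/mol. Across the 245 steps counted in this class, the shift of the barrier has +2.8 kcal/mol as its median and +2.1 kcal/mol to +3.2 kcal/mol as the span of eight in ten; this step belongs to those counted and lies within that span. When a further step of the class is taken up, the barrier in the conductor-like model of toluene is estimated as the one in the gas phase plus 2.8 kcal/mol; that estimate has a margin of 0.7 kcal/mol, the span's greatest distance from the median; no error of a continuum model is in that margin, only the spread of the shift. This step's barrier by the rule is 49.7 kcal/mol plus 2.8 kcal/mol, which is 52.5 kcal/mol, and the calculation in the conductor-like model of toluene has 52.8 kcal/mol, and that leaves 0.3 kcal/mol, inside the margin; with nothing added the gap would be 3.1 kcal/mol.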